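Bonds come first for me, so I write the step out: `O=[C:2]=[CH:1]F.CC(C)=[C:5]=[O:7]>>CC(C)=[C:5]1[C@H:1](F)[C:2](=O)[O:7]1`. Two bonds form, C1-C5 and C2-O7. C1-C2 drops to a single bond. C5-O7 drops to a single bond. Nothing breaks outright.

The step drawn here, read from left to right, is a [2+2] cycloaddition of two ketenes to a 4-alkylidene beta-lactone (the diketene type).

Now I read the left side atom by atom. The fluorine and a hydrogen stand on C1. C2 has two double bonds, one to C1 and one to its own oxygen. C5 also has two double bonds, one to O7 and one to the carbon that carries the two methyl groups. Next I read the right side. C5, C1, C2 and O7 make a ring of four atoms. C2 ends as a carbonyl carbon, bonded to C1, O7 and its own oxygen. C5 ends with a double bond outside the ring, to the carbon with the two methyl groups. C1 still carries the fluorine and the hydrogen.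

I take the saddle point and the minima on both sides as optimised at B3LYP-D3(BJ)/def2-SVP. Every other level is a single point on those geometries. I have three questions. How high is the saddle point above the two separated ketenes? What happens to that barrier at M06-2X/6-31G(d)? What happens to it at PBE0-D3(BJ)/def2-TZVP?

I fix the convention now. Unless something else is named, an energy here is an electronic energy at B3LYP-D3(BJ)/def2-SVP in the gas phase, and a barrier is counted from the separated molecules.

I take the shifts before the barriers themselves. Going from B3LYP-D3(BJ)/def2-SVP to M06-2X/6-31G(d)//B3LYP-D3(BJ)/def2-SVP, in electronic energy in the gas phase, moves the barrier, counted from the separated molecules, by 0.7 kcal/mol, which counts as about the same. Now the other single point. Going from B3LYP-D3(BJ)/def2-SVP to PBE0-D3(BJ)/def2-TZVP//B3LYP-D3(BJ)/def2-SVP, in electronic energy in the gas phase, moves the barrier, counted from the separated molecules, by 0.9 kcal/mol, which counts as about the same.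

Now the barriers themselves. With the saddle point and the minima on both sides kept as optimised at B3LYP-D3(BJ)/def2-SVP, the barrier in electronic energy above the separated molecules in the gas phase comes to 11.9 kcal/mol at B3LYP-D3(BJ)/def2-SVP, 12.6 kcal/mol at M06-2X/6-31G(d) and 10.9 kcal/mol at PBE0-D3(BJ)/def2-TZVP.

I turn to the two ends of the step, the ring product against the two ketenes. The calculation arrives at a reaction energy of -43.6 kcal/mol in electronic energy between the separate, relaxed molecules of the two sides at B3LYP-D3(BJ)/def2-SVP in the gas phase. Next comes a reaction energy of -49.1 kcal/mol in electronic energy between the separate, relaxed molecules of the two sides at M06-2X/6-31G(d)//B3LYP-D3(BJ)/def2-SVP in the gas phase. The remaining single point gives a reaction energy of -47.0 kcal/mol in electronic energy between the separate, relaxed molecules of the two sides at PBE0-D3(BJ)/def2-TZVP//B3LYP-D3(BJ)/def2-SVP in the gas phase.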